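In the step `C1COC(C[CH2:7][N+:2]#[C-:5])O1>>C1COC(C[CH2:7][C:5]#[N:2])O1`, C7-C5 forms and C7-N2 breaks. The step drawn here, read from left to right, is a rearrangement of an isocyanide to a nitrile. The reactant contains a five-membered ring of three carbons and two oxygens, a cyclic acetal; the ring carbon between the two oxygens carries a chain of two methylene groups that ends in an isocyano group. In the product, the chain ends in a cyano group. On the left, C7 is the methylene carbon at the end of the chain, with two hydrogens on it, and it is bound to N2. N2 bears a formal positive charge, and the terminal atom C5 bears a formal negative charge, with a triple bond between these two atoms. Both formal charges are gone in the product: N2 is the terminal atom there, and C5 stands between it and C7. In this class one molecule becomes another; the two reaction energies told here are taken between the reactant and the product, each at its lowest located minimum, as the product side's energy less the reactant side's; a single level serves throughout, B3LYP-D3(BJ)/def2-SVP in the gas phase, for geometries and harmonic frequencies too; 298.15 K, every species an ideal gas at 1 atm. The electronic reaction energy of this step, -20.5 kcal/mol, becomes -20.2 kcal/mol in free energy: the correction amounts to +0.3 kcal/mol. By itself the entropy term is +0.3 kcal/mol: no molecule is gained or lost, so little free motion is traded for vibration or back. Leaving the class aside and counting all 14,077 computed steps in which one molecule becomes another, none larger than 26 non-hydrogen atoms, the correction has a median of 0.0 kcal/mol, and four in five lie between -1.7 kcal/mol and +2.8 kcal/mol; for a step whose class is not counted, that gives: the electronic reaction energy as it stands, margin 2.8 kcal/mol. Counting this class alone, 192 steps give a median correction of +0.4 kcal/mol, four in five between +0.1 kcal/mol and +0.5 kcal/mol; this step's own correction lies inside that range. Knowing the class sharpens the estimate: add 0.4 kcal/mol to the electronic reaction energy of a further step to reach the one in free energy, margin 0.3 kcal/mol, as far as that range reaches from the median; it is the correction's spread that the margin measures: how accurate the reaction energy is at this level is another matter. Here the rule by the count of molecules leaves -20.5 kcal/mol as it stands, and the calculation gives -20.2 kcal/mol: a gap of 0.3 kcal/mol, inside that rule's margin of 2.8 kcal/mol. By the class's rule the estimate is -20.5 kcal/mol plus 0.4 kcal/mol, or -20.1 kcal/mol: a gap of 0.1 kcal/mol to the computed -20.2 kcal/mol, inside that rule's margin of 0.3 kcal/mol; here the class's rule comes nearer.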